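`CC(=O)c1ccc([C@@H:2]2[CH:1]=[CH:4][CH2:5][S:7]2(=O)=O)cc1>>CC(=O)c1ccc(/[CH:2]=[CH:1]/[CH:4]=[CH2:5])cc1.O=[S:7]=O`

`CC(C)(C)[C@@H:2]1[CH:1]=[CH:4][CH2:5][S:7]1(=O)=O>>CC(C)(C)/[CH:2]=[CH:1]/[CH:4]=[CH2:5].O=[S:7]=O`

Each of the two reactions drawn here, read from left to right, is a cheletropic loss of sulfur dioxide from a 3-sulfolene to a diene.

Same in both reactions: the reactant is a five-membered ring of four carbons and one sulfur, and the sulfur carries two oxygens. Atom map for later: S7 is bonded to C2 and to C5, C2 is bonded to C1, C1 is joined to C4 by the ring double bond, and C4 is bonded to C5. The bond changes are identical for the 4-acetylphenyl member and the tert-butyl member. Two bonds break, C2-S7 and C5-S7, and that takes S7 out of the ring with its two oxygens. No pair of atoms that was unbonded ends up bonded. In the four-carbon chain that remains, C2-C1 rises to a double bond, C4-C5 rises to a double bond, and C1-C4 drops to a single bond.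

The one change is the group on C2, an atom that loses a bond, so the group sits directly on a reacting atom. In the 4-acetylphenyl member, C2 carries a benzene ring with an acetyl group at the para position. In the tert-butyl member, C2 carries a carbon with three methyl groups. C5 carries two hydrogens in both.

Each reaction gives sulfur dioxide and a diene, with the group on C2 at one end, a methylene end at C5, and the C2-C1 double bond drawn trans.

Gaps of 1.0 kcal/mol or less are left uncalled; each structure is the one optimised at B3LYP-D3(BJ)/def2-SVP, whatever the level of its energy; the two barriers have the same kind of zero: the reactant at its lowest located minimum; electronic energy and the gas phase apply to every barrier here.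

At B3LYP-D3(BJ)/def2-SVP the calculation gives 15.7 kcal/mol for the 4-acetylphenyl member and 18.3 kcal/mol for the tert-butyl member: the two lie 2.6 kcal/mol apart, and the 4-acetylphenyl member has the lower barrier.

At B3LYP-D3(BJ)/def2-TZVP one finds a barrier of 19.5 kcal/mol for the 4-acetylphenyl member and of 22.0 kcal/mol for the tert-butyl member; the gap is 2.5 kcal/mol, and the lower barrier is the 4-acetylphenyl member's.

Going from B3LYP-D3(BJ)/def2-SVP to B3LYP-D3(BJ)/def2-TZVP, the barrier of the 4-acetylphenyl member moves by +3.8 kcal/mol, that of the tert-butyl member by +3.7 kcal/mol: the gap (the tert-butyl member's barrier less the 4-acetylphenyl member's) goes from +2.6 kcal/mol to +2.5 kcal/mol and so moves by 0.1 kcal/mol.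

Over 438 counted pairs, made of 294 reactions of this class, the median size of a barrier's move is 4.9 kcal/mol, that of a gap's move 0.5 kcal/mol; 1.2 kcal/mol or less is the move of eight gaps in ten; 266 of the pairs have a gap that is called at B3LYP-D3(BJ)/def2-SVP: at B3LYP-D3(BJ)/def2-TZVP the order is kept in 223 of these, turned round in none and too close to call in 43; this pair is among those counted.

For a further pair of this class, take the gap at B3LYP-D3(BJ)/def2-SVP as the estimate of the gap at B3LYP-D3(BJ)/def2-TZVP, usually to within 1.2 kcal/mol; the barriers themselves move at least twice as far: 4.9 kcal/mol in the median against 0.5 kcal/mol; these numbers are on the change of level alone, not on how true either level is.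

The gap of this pair moves by 0.1 kcal/mol, which lies within the 1.2 kcal/mol that covers eight cases of ten; the order of the two holds, with the 4-acetylphenyl member the lower at B3LYP-D3(BJ)/def2-SVP as at B3LYP-D3(BJ)/def2-TZVP.

How often such an estimate holds was counted on some computed cases of the class; for further cases it may hold less often.

B3LYP-D3(BJ)/def2-TZVP puts the barriers too low: on the same geometries ωB97M-V/def2-TZVP gives 29.4 kcal/mol for the 4-acetylphenyl member and 31.0 kcal/mol for the tert-butyl member.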